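In `C[N+:3](=[CH2:9])[N-:2]C(=O)C(F)(F)F.C[C:8]#[C:4]C(F)(F)F>>C[N:3]1[CH2:9][C:8](C)=[C:4](C(F)(F)F)[N:2]1C(=O)C(F)(F)F`, two bonds have to be made, C9-C8 and N2-C4, and nothing is broken outright: the double bond C9-N3 drops to a single bond, and the triple bond C8-C4 becomes a double bond. The step drawn here, read from left to right, is a 1,3-dipolar cycloaddition of an azomethine imine to an alkyne.

One partner, `[CH2:9]=[N+:3](C)[N-:2]C(=O)C(F)(F)F`, is an open-chain molecule with opposite formal charges on two neighbouring nitrogens. N3 carries the positive charge, a methyl group and the methylene carbon C9. N2 carries the negative charge and a trifluoroacetyl group, bonded through its carbonyl carbon. The reacting chain of this partner runs from C9 through N3 to N2, and its two ends are the atoms that take on new bonds.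

The other partner, `C[C:8]#[C:4]C(F)(F)F`, is an internal alkyne with no hydrogen on either triple-bonded carbon. C8 bears a methyl group and C4 bears a trifluoromethyl group. The new bonds pair the methylene end with the methyl-bearing carbon, and the negatively charged nitrogen with the trifluoromethyl-bearing carbon.

New in the product `C[C:8]1=[C:4](C(F)(F)F)[N:2](C(=O)C(F)(F)F)[N:3](C)[CH2:9]1` is a five-membered ring of N3, C9, C8, C4 and N2, with both formal charges gone. C9 is now a ring methylene between N3 and C8, and N2 now has C4 as its third bonding partner, beside N3 and the trifluoroacetyl group.

Barriers from the separated molecules, in electronic energy, in the gas phase, on geometries optimised at B3LYP-D3(BJ)/def2-SVP. The barrier of this step: 10.9 kcal/mol at B3LYP-D3(BJ)/def2-SVP; 16.5 kcal/mol at B3LYP-D3(BJ)/def2-TZVP; the move, +5.6 kcal/mol. The median move among 392 steps of its class computed alike is +4.2 kcal/mol; eight of ten moves range from +3.2 kcal/mol to +5.2 kcal/mol: this step lies over the upper end of that span. For a next step of this class computed alike, add the class's median to its barrier at B3LYP-D3(BJ)/def2-SVP and allow 1.0 kcal/mol either way for the barrier at B3LYP-D3(BJ)/def2-TZVP: in the class itself that held for eight of ten or more of the steps. This step's own barriers, 10.9 kcal/mol at B3LYP-D3(BJ)/def2-SVP and 16.5 kcal/mol at B3LYP-D3(BJ)/def2-TZVP, differ by 5.6 kcal/mol; once the median is added the distance is 1.4 kcal/mol (the sum: 15.1 kcal/mol): outside the allowance. This step is one of the 392 steps counted.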